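Look at the reaction as drawn: `C[Si](C)(C)[CH:5]=[N+:7]=[N-:1].N#C[C:6]#[C:8]C#N>>C[Si](C)(C)[C@H:5]1[N:7]=[N:1][C:8](C#N)=[C:6]1C#N`. What sits on the reacting atoms? On the left you have a trimethylsilyl group on C5, and C5 also carries one hydrogen. C5 is double-bonded to N7, and N7 is double-bonded to the terminal nitrogen N1, so C5, N7 and N1 make up a diazo unit of three atoms in a row. As drawn, N7 bears the formal positive charge and N1 the formal negative one. And the other partner? It is `N#C[C:6]#[C:8]C#N`. Its core is the triple bond C6-C8, and each of those two carbons carries one cyano group. So you can see that C6 and C8 are the same kind of atom as drawn.

Which bonds must form? Read the product, `C[Si](C)(C)[C@H:5]1[N:7]=[N:1][C:8](C#N)=[C:6]1C#N`. It has a ring of five atoms, running C5, N7, N1, C8, C6 and back to C5. Two new bonds close that ring: C5-C6 forms and N1-C8 forms, in the same step. Each end of the diazo unit takes one carbon of the triple bond. What happens to the bonds already there? C5-N7 drops to a single bond, and C6-C8 drops to a double bond. N7-N1 is drawn as a double bond on both sides of the arrow. C5 ends up with four single bonds: to silicon, to hydrogen, to N7 and to C6. Each cyano group stays on its carbon. And the saddle point between the two sides? There the reacting atoms form a ring of five atoms. How high does it stand?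

Each number in a solvent rests on single points at the gas-phase geometries, in electronic energy at B3LYP-D3(BJ)/def2-SVP, and is set against the gas phase; the barrier is counted from the complex of the two partners; up to 0.5 kcal/mol counts as about the same. The calculation gives this step a barrier of 11.1 kcal/mol in the gas phase. In acetonitrile the conductor-like model lowers the barrier by 3.7 kcal/mol and SMD lowers it by 3.7 kcal/mol. In toluene the conductor-like model lowers the barrier by 1.9 kcal/mol and SMD lowers it by 1.7 kcal/mol. In the conductor-like model the barrier comes out 1.8 kcal/mol lower in acetonitrile than in toluene. C5 remains the carbon that holds the trimethylsilyl group. The charges are IAO charges. The labelled atoms are C5, N7 and N1 of the diazo unit and C6 and C8 of the triple bond; at them C5-C6 and N1-C8 form, C5-N7 drops to a single bond, C6-C8 drops to a double bond, and N7-N1 is drawn double on both sides. Signs aside, the labelled atoms bear 0.19 e less charge at the transition state than at the reactant end of the path. Take 100 steps computed alike whose labelled atoms bear over 0.10 e less charge, signs aside, at the transition state: acetonitrile in the conductor-like model lowers the barrier in 31 of them, leaves it about the same in 36 and raises it in 33; this step is among the 31 with the lower barrier; in SMD acetonitrile lowers this step's barrier.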